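Bonds to make and break in `C[Se@@:3](=[O:7])[CH2:2][CH2:4]c1cccc(C#N)c1>>C[Se:3][OH:7].N#Cc1cccc([CH:4]=[CH2:2])c1`: H4-O7 forms, H4-C4 breaks, C2-Se3 breaks. As drawn, from left to right, this step is a selenoxide syn elimination. The reactant, `C[Se@@:3](=[O:7])[CH2:2][CH2:4]c1cccc(C#N)c1`, is a selenoxide, with a stereocentre at Se3 as drawn. Se3 carries a methyl group, O7 on a double bond, and the methylene carbon C2. C2 is joined to C4, a second methylene carbon, and C4 carries H4, one further hydrogen and a benzene ring. That ring has a cyano group meta to C4. H4 passes from C4 to O7, the oxygen on Se3. C2 parts from Se3 in the same step, and C4-C2 rises to a double bond. The organic product is `[CH2:2]=[CH:4]c1cccc(C#N)c1`, a styrene with C2 as the methylene end of its vinyl group and C4 as the carbon on the ring. The selenium product is `C[Se:3][OH:7]`: Se3 carries the methyl group and O7, O7 bears the former H4, and the selenium-oxygen link is drawn single. Se3 has two substituents there and is no stereocentre as drawn. The structures are the gas-phase ones throughout, and a solvent model is laid on them in single-point calculations; as its zero a barrier has the reactant at its lowest located minimum; barriers are told in electronic energy, at B3LYP-D3(BJ)/def2-SVP. From the gas phase to a conductor-like polarizable continuum model of toluene this step's barrier goes from 17.9 kcal/mol to 18.5 kcal/mol: the change of medium shifts the barrier by +0.6 kcal/mol. With 134 steps of this class counted, the median shift of the barrier is +1.1 kcal/mol; eight of ten lie between +0.4 kcal/mol and +1.5 kcal/mol; this step is one of the counted; it lies within that span. Should a further step of the class come up, the estimate of the barrier in the conductor-like model of toluene is the value in the gas phase plus 1.1 kcal/mol; the margin on that is 0.7 kcal/mol (so far does the span reach from its median); the margin tells how well the one medium's barrier can stand in for the other's, nothing on the continuum model's accuracy; more than half of the median shift is margin here (0.7 kcal/mol of 1.1 kcal/mol): the direction carries to a further step, the size much less so. On the present step 17.9 kcal/mol plus 1.1 kcal/mol comes out at 19.0 kcal/mol; computed in the conductor-like model of toluene, the barrier is 18.5 kcal/mol; the gap, 0.5 kcal/mol, lies inside the margin; the barrier in the gas phase, left as it is, lies 0.6 kcal/mol from the value computed in the conductor-like model of toluene.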